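One group separates the two structures: `O=[C:5]1[CH2:2][CH:4]=[CH:7][CH2:8][O:1]1` has hydrogen on C4, and `O=[C:5]1[CH2:2][C:4](c2ccc(F)cc2)=[CH:7][CH2:8][O:1]1` has 4-fluorophenyl there. Everything else is the same six-membered ring, with the ester group built into it. In this step the ring comes apart into carbon dioxide and a diene, `[CH2:2]=[CH:4][CH:7]=[CH2:8]` from the first structure and `[CH2:8]=[CH:7][C:4](=[CH2:2])c1ccc(F)cc1` from the second. Two bonds break, C2-C5 and C8-O1. C2-C4 rises to a double bond, C7-C8 rises to a double bond, O1-C5 rises to a double bond, and C4-C7 drops to a single bond.

Now place the group. C4 keeps both its ring neighbours, and its links to C2 and C7 change in order. It sits next to C2, an atom that loses a bond, and C7 lies between it and C8, the other carbon that loses one. What does swapping hydrogen for 4-fluorophenyl do to the barrier? And what happens at each breaking bond, the one beside the group and the one beyond it?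

What follows is electronic energy at ωB97M-V/def2-TZVP on geometries from B3LYP-D3(BJ)/def2-SVP in the gas phase wherever nothing else is named, with each barrier counted from the reactant at its lowest located minimum. For the barrier itself, from the hydrogen member to the 4-fluorophenyl member the barrier in electronic energy above the reactant at its lowest located minimum at ωB97M-V/def2-TZVP//B3LYP-D3(BJ)/def2-SVP in the gas phase goes down by 1.5 kcal/mol, from 45.4 kcal/mol to 43.9 kcal/mol.

Now the two transition states, one bond at a time. The charges are IAO charges and the bond orders are of Wiberg's kind, in the IAO basis, at B3LYP-D3(BJ)/def2-SVP. C2 is the atom beside the group. How long is C2-C5 in each member? C2-C5 at the transition state of the hydrogen member, 1.79 Å, is longer than that bond at the transition state of the 4-fluorophenyl member, 1.74 Å. Then to the other side of the ring, past C7. How long is C8-O1 there? C8-O1 at the transition state of the 4-fluorophenyl member, 2.22 Å, is longer than that bond at the transition state of the hydrogen member, 2.16 Å.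

Within each member, which of the two breaking bonds has come further? At the transition state of the hydrogen member, C8-O1 is further along than C2-C5, and at the transition state of the 4-fluorophenyl member, C8-O1 is further along than C2-C5. Where along the path does each saddle point stand? The transition state is central in both members.

A chemist also looks at the atoms of the breaking bonds, C2, C5, C8 and O1, and at what charge each one carries. The two members are about the same in the charge on C2, the charge on C8, the charge on O1 and the charge on C5, all at the transition state.

That leaves the end of the step, with carbon dioxide and the diene set against the ring. The reaction energy in electronic energy between the separate, relaxed molecules of the two sides at ωB97M-V/def2-TZVP//B3LYP-D3(BJ)/def2-SVP in the gas phase for the 4-fluorophenyl member, 2.6 kcal/mol, is higher than that for the hydrogen member, 1.0 kcal/mol. The method behind the geometries gives a barrier for each member as well, and the barrier in electronic energy above the reactant at its lowest located minimum at B3LYP-D3(BJ)/def2-SVP in the gas phase for the hydrogen member, 40.3 kcal/mol, is higher than that for the 4-fluorophenyl member, 38.4 kcal/mol.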